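I start with what sits on the reacting atoms. In `O=c1o[cH:4][cH:6][cH:1][cH:9]1` C4 carries the ring oxygen. C9 stands next to the carbonyl carbon. C6 and C1 lie between them in the ring. In `c1coc([CH:5]=[CH2:2])c1` C5 carries the furan ring. C2 is a bare methylene end. I write the step down as drawn: `O=c1o[cH:4][cH:6][cH:1][cH:9]1.c1coc([CH:5]=[CH2:2])c1>>O=C1O[C@@H:4]2[CH:6]=[CH:1][C@H:9]1[CH2:2][C@@H:5]2c1ccco1`. As drawn, from left to right, this step is a Diels-Alder reaction of a 2-pyrone with an alkene.

I count what the drawing demands. Two bonds form, C9-C2 and C4-C5. C1-C6 rises to a double bond. C9-C1 drops to a single bond. C6-C4 drops to a single bond. C2-C5 drops to a single bond. I commit to that list.

Now I take up the forecaster's reasoning. The forecaster reasoned that no bond would break outright. It concluded that one transition state should carry the whole change in one stage. The forecaster expected the furan ring to push electron density out along the vinyl group to C2. It thought C2 would be the keener end of the alkene. It judged that C5 would be slower to react with the furan ring on it. So C9-C2 should change before C4-C5. It pictured the transition state roughly midway between reactants and product. It reasoned that the pyrone ring would need little distortion. It thought the furan would give up some conjugation at C5. It argued that the attraction between the two flat partners would lower the complex and raise the barrier counted from it. It guessed a value for the barrier from these costs.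

I turn to the calculation. The level is B3LYP-D3(BJ)/def2-SVP in the gas phase, the energies are given in electronic energy and a barrier is counted from the complex of the two partners, unless something else is named. By bond order is meant the Wiberg bond order in the IAO basis, by charge the IAO charge.

I watch C9-C2 and C4-C5 along the path. 4% of the way along the stretch of the path in which the bonds change, the electronic energy at B3LYP-D3(BJ)/def2-SVP in the gas phase lies 9.9 kcal/mol above the complex of the two partners; C9-C2 measures 2.58 Å (bond order 0.07), C4-C5 measures 2.72 Å (0.05).

Where does the transition state lie? The transition state is reached at 48% of the stretch of the path in which the bonds change. The blind forecast that the transition state would be central holds: at the transition state the two forming bonds stand, on average, at 41% of their change in bond order; under 40% counts as early and over 60% as late, so it is central; the per cent of the stretch measures something else, the place on the way.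

How high is the climb? In the calculation it comes to a 25.6 kcal/mol barrier in electronic energy above the complex of the two partners at ωB97M-V/def2-TZVP//B3LYP-D3(BJ)/def2-SVP in the gas phase. Beside it stands a 22.8 kcal/mol barrier in electronic energy above the complex of the two partners at B3LYP-D3(BJ)/def2-SVP in the gas phase. The blind forecast of 21.0 kcal/mol for the barrier in electronic energy above the complex of the two partners at B3LYP-D3(BJ)/def2-SVP in the gas phase came out 1.8 kcal/mol too low, which counts as a hit.

Do the two forming bonds change together or one after the other? The blind forecast that C9-C2 would change before C4-C5 along the path has the numbers leaning in its favour: they put C9-C2 ahead, though not by enough on every measure for a firm call. Concerning the shape of the path, the forecast that the path would run in one stage holds: along the path the bonds change in one stage.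

I return to C9-C2 and C4-C5. 49% of the way along the stretch of the path in which the bonds change, the electronic energy at B3LYP-D3(BJ)/def2-SVP in the gas phase lies 22.8 kcal/mol above the complex of the two partners; C9-C2 measures 2.07 Å (bond order 0.49), C4-C5 measures 2.29 Å (0.34). The point at 49% of that stretch is not the path's end: its energy stands 37.9 kcal/mol above the minimum at the product end of the path. The calculation gives a reaction energy of -15.1 kcal/mol in electronic energy between the minima at the two ends of the path at B3LYP-D3(BJ)/def2-SVP in the gas phase. With the geometries unchanged, a better level, ωB97M-V/def2-TZVP, gives this step a reaction energy of -23.3 kcal/mol.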